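What happens to the bonds in the step `c1(NS(=O)([CH2:9])=O)cccc(OCc2nc3c(cc2)cccc3)c1.[CH:8](C#N)=[CH2:5]>>c1c2c(nc(COc3cccc(NS([CH2:9][CH2:5][CH:8]C#N)(=O)=O)c3)c1)cccc2`, and how high is its barrier?

C9 is a methylene end bonded to the sulfur of a sulfonamide group. The nitrogen of that group carries a benzene ring, and this ring bears an ether oxygen that links it through a methylene group to a quinoline. On the other partner, C5 is the terminal methylene carbon of the alkene, and its neighbour C8 bears the cyano group.

Which bond has to form, which has to change, and does anything have to break? Comparing the two sides as drawn, C9-C5 forms and C5-C8 becomes a single bond. Nothing breaks. In the product, the open valence stands on C8, next to the cyano group. In kind, the step is an addition of a carbon radical to an alkene with an acceptor group.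

The drawing leaves two questions open about the transition state. How long is C9-C5 there? And how does C5-C8 compare with its length on either side? The calculation places the two bonds at C9-C5 at 2.32 Å in the transition structure and C5-C8 at 1.35 Å in the transition structure. For comparison, the double bond of the alkene shows C5-C8 measuring 1.33 Å in the path's first minimum. The two bonds on the other side of the step stand at C5-C8 at 1.49 Å at the end of the path and C9-C5 at 1.53 Å in the path's last minimum.

How high is the climb to that saddle point, and where does the step finish? For the energies, the scale is gas-phase free energy (1 atm, 298 K, low modes after Grimme), from the partners' complex. Both geometries and energies were taken from OrbMol v2, a neural network potential. The climb comes out as a barrier of 6.5 kcal/mol. The balance of the step is a -29.1 kcal/mol reaction energy between the minima at either end. The barrier counts from a single arrangement and conformer of the partners, and a lower one may exist. The potential was built to copy ωB97M-V in def2-TZVPD.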